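`C[C:1]([CH:6]=[CH2:8])=[CH2:5].C[C:4](C)=[S:2]>>C[C:1]1=[CH:6][CH2:8][S:2][C:4](C)(C)[CH2:5]1`

`CO[C:1]([CH:6]=[CH2:8])=[CH2:5].C[C:4](C)=[S:2]>>CO[C:1]1=[CH:6][CH2:8][S:2][C:4](C)(C)[CH2:5]1`

Read from left to right, both reactions drawn here are of one class: each is a hetero-Diels-Alder reaction of a diene with a thiocarbonyl compound.

The single change between the two structures is the group on C1 of the diene: a methyl group in the methyl member, and a methoxy group, bound through its oxygen, in the methoxy member. The diene of the methyl member is isoprene. The diene of the methoxy member has the same chain of C5, C1, C6 and C8, with the methoxy group in place of the methyl group. C5 and C8 are the two terminal methylene carbons of each diene. The partner in both reactions is thioacetone, whose C4 carries two methyl groups and a double bond to S2. In both members two bonds form: C5-C4 and C8-S2. No bond is lost outright: C4-S2, C5-C1 and C6-C8 each drop to a single bond, and C1-C6 rises to a double bond. The varied group stands on C1, an inner carbon of the diene. C1 takes part in neither new bond; it is bonded directly to C5, and C6 lies between it and C8. Each product is a six-membered ring of one sulfur atom and five carbon atoms. The ring runs through C1, C6, C8, S2, C4 and C5; C4 keeps its two methyl groups, and C1 keeps the varied group on the ring's double bond, C1-C6.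

Each structure is the one optimised in the gas phase, with the solvent model added by a single-point calculation; for either member a barrier is the height above the separated molecules; all barriers here are electronic energies from one level, B3LYP-D3(BJ)/def2-SVP; a gap is called only where it is larger than 1.0 kcal/mol. The barriers in the gas phase are 8.1 kcal/mol for the methyl member and 7.4 kcal/mol for the methoxy member; with 0.7 kcal/mol between the two, the barriers are too close to call. In a conductor-like polarizable continuum model of acetonitrile the calculation gives 8.6 kcal/mol for the methyl member and 7.2 kcal/mol for the methoxy member: the methoxy member has the lower barrier, by 1.4 kcal/mol. The barriers move by +0.5 kcal/mol for the methyl member and by -0.2 kcal/mol for the methoxy member between the gas phase and the conductor-like model of acetonitrile; with its sign, as the methoxy member's barrier less the methyl member's, the gap reads -0.7 kcal/mol and then -1.4 kcal/mol: a move of 0.7 kcal/mol. With 80 pairs of 107 reactions of this class counted, the median size of a barrier's move is 0.8 kcal/mol, that of a gap's move 0.4 kcal/mol; 0.7 kcal/mol or less is the move of eight gaps in ten; of the 57 pairs whose gap is called in the gas phase, the order in the conductor-like model of acetonitrile is the same in 55, the reverse in none and too close to call in 2; this pair is one of those counted. For a further pair of this class, the gap in the gas phase carries over to the conductor-like model of acetonitrile as it is, within 0.7 kcal/mol in eight cases of ten; the barriers themselves move at least twice as far: 0.8 kcal/mol in the median against 0.4 kcal/mol; what is counted is what the change of medium does to a pair's gap, not the error of the continuum model. This pair's own move of the gap, 0.7 kcal/mol, lies within the 0.7 kcal/mol that covers eight cases of ten; too close to call in the gas phase, the pair's order is called in the conductor-like model of acetonitrile: the methoxy member has the lower barrier.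

How often such an estimate holds was counted on some computed cases of the class; for further cases it may hold less often.

B3LYP-D3(BJ)/def2-SVP puts the gas-phase barriers too low: on the same geometries ωB97M-V/def2-TZVP gives 14.7 kcal/mol for the methyl member and 14.4 kcal/mol for the methoxy member.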